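An alkoxide meets a three-membered cyclic ether. The forecaster thought at once of a backside substitution at a saturated carbon. I write the reaction down before I go on: `CC(C)(C)[O-:2].CC1(C)[CH2:5][O:7]1>>CC(C)(C)[O:2][CH2:5]C(C)(C)[O-:7]`. Two molecules go in and one anion comes out. To fix the names, partner A is `CC(C)(C)[O-:2]`, which bears O2, and partner B is `CC1(C)[CH2:5][O:7]1`, which bears C5 and O7.

I read the drawing. O2 carries the formal negative charge and sits on a carbon with three methyl groups. The ring has three atoms. C5 is its methylene carbon, O7 is its oxygen, and the remaining ring carbon carries two methyl groups. O2-C5 forms. C5-O7 breaks. The formal charge ends on O7, now an alkoxide oxygen on a carbon with two methyl groups.

Now the forecast, which I retell before I look at any number. The forecaster reasoned that the three methyl groups around the attacking oxygen would make the approach harder than for a small alkoxide. It reasoned that a primary carbon as the target would keep that cost within bounds. It thought that a protic continuum would stabilise the localised charge of the free alkoxide more than the spread-out charge at the saddle point, and that this would push the barrier up. From these points it guessed its barrier. On the look of the saddle point, the forecaster argued that opening the ring would release energy, so the step should be clearly exothermic. It inferred that the transition state would therefore be early. The forming bond was expected to be still long, and the breaking bond was expected to be only moderately stretched from its ring value. The forecaster assumed that a ring bond of this kind would need less stretching than an ordinary bond to a leaving group. That is the whole of it. I move to the calculation.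

Geometry comes before energy. I take the new bond. The optimised saddle point has an O2-C5 distance of 2.17 Å at the transition state. On that distance, the forecast of 2.08 Å for O2-C5 was 0.09 Å too short, which counts as a hit. For scale, the same pair of atoms ends at an O2-C5 distance of 1.42 Å at the product end of the path.

Next the ring bond. It starts from a C5-O7 distance of 1.44 Å at the reactant end of the path. At the saddle point I find a C5-O7 distance of 1.79 Å at the transition state. The forecast of 1.92 Å for C5-O7 was 0.13 Å too long, which counts as a hit.

How straight is the line of attack? The three reacting atoms make an angle O2-C5-O7 of 160° at the transition state. Is it a true saddle point? The frequencies contain a single imaginary frequency of 546i cm-1. I note the shape of the path as well: the path has a single stage.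

Now I want the height. A convention is needed: unless something else is named, an energy here is an electronic energy at B3LYP-D3(BJ)/def2-TZVP on geometries from B3LYP-D3(BJ)/ma-def2-SVP (with p functions on hydrogen) in a conductor-like polarizable continuum model of methanol, and a barrier is counted from the separated molecules; the geometries were optimised in that medium too. With that settled, the calculation gives a 9.7 kcal/mol barrier in electronic energy above the separated molecules at B3LYP-D3(BJ)/def2-TZVP//B3LYP-D3(BJ)/ma-def2-SVP (with p functions on hydrogen) in a conductor-like polarizable continuum model of methanol. As for the height, the blind forecast of 17.0 kcal/mol for the barrier in electronic energy above the separated molecules at B3LYP-D3(BJ)/def2-TZVP//B3LYP-D3(BJ)/ma-def2-SVP (with p functions on hydrogen) in a conductor-like polarizable continuum model of methanol was 7.3 kcal/mol too high. The other side of the step comes with a reaction energy in electronic energy between the separate, relaxed molecules of the two sides at B3LYP-D3(BJ)/def2-TZVP//B3LYP-D3(BJ)/ma-def2-SVP (with p functions on hydrogen) in a conductor-like polarizable continuum model of methanol that comes to -23.9 kcal/mol.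

Where does the charge sit on the way? One definition: by bond order is meant the Wiberg bond order in the IAO basis, by charge the IAO charge, at B3LYP-D3(BJ)/ma-def2-SVP (with p functions on hydrogen). I follow O2, which begins with a charge of -1.02 e on O2 at the reactant end of the path. Its partner in the ring, O7, begins with a charge of -0.49 e on O7. Then I turn to the saddle point, where I read a charge of -0.84 e on O2 at the transition state and a charge of -0.71 e on O7. Counted over whole molecules, partner A has given up 0.23 e of charge at the transition state.

The last question is how far the bonds have come. I take them one at a time. For the new bond, O2-C5 stands at 29% of its change in bond order at the transition state. For the ring bond, C5-O7 stands at 41% of its change in bond order. Over the pair, the two forming and breaking bonds have made 35% of their change in bond order on average. On the position of the saddle point along the path, the blind forecast that the transition state would be early holds: this is an early transition state.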